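`CC(=O)/[CH:2]=[CH:8]/[CH:1]=[CH2:3].FC(F)C[CH:6]=[O:5]`

What happens to this reaction of a diene with a fluorinated aldehyde when the acetyl group on C2 is exchanged for a 2-furyl group?

Let's start with the drawing, before any numbers, and take the acetyl reaction: `CC(=O)/[CH:2]=[CH:8]/[CH:1]=[CH2:3].FC(F)C[CH:6]=[O:5]>>CC(=O)[C@@H:2]1[CH:8]=[CH:1][CH2:3][C@H:6](CC(F)F)[O:5]1`. The diene `CC(=O)/[CH:2]=[CH:8]/[CH:1]=[CH2:3]` carries its acetyl group on C2, and its other end, C3, is a bare methylene end. The aldehyde `FC(F)C[CH:6]=[O:5]` offers C6 and O5, and it is the same molecule in both reactions. Two bonds form, C3-C6 and C2-O5, and a ring of six atoms closes. C1-C8 rises to a double bond in that ring, while C1-C3, C2-C8 and C6-O5 drop from double to single bonds. The second diene, `c1coc(/[CH:2]=[CH:8]/[CH:1]=[CH2:3])c1`, has a 2-furyl group in the same position. So the change sits directly on an atom that gains a bond, and the other reacting atoms keep the same labels.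

From the structures one would expect the aldehyde to be the electron-poor partner and the diene to play the electron-rich role. Positive character would then build up on C2. The forecaster reasoned that the 2-furyl ring should stabilise that charge and make C3 more nucleophilic. The forecaster thought the acetyl group would make C3 less nucleophilic and destabilise a positive charge on C2. The forecaster expected the 2-furyl member to have the lower barrier and guessed a size for the gap.

Unless something else is named, barriers are counted from the separated molecules and given in electronic energy, in the gas phase, at ωB97M-V/def2-TZVP//B3LYP-D3(BJ)/def2-SVP. The blind forecast that the 2-furyl member would have the lower barrier holds: the barrier in electronic energy above the separated molecules at ωB97M-V/def2-TZVP//B3LYP-D3(BJ)/def2-SVP in the gas phase for the 2-furyl member, 22.6 kcal/mol, is lower than that for the acetyl member, 24.5 kcal/mol. As for the size of the gap, the blind forecast of 5.0 kcal/mol for the gap by which the 2-furyl member would lie below the other, both barriers taken in electronic energy above the separated molecules at ωB97M-V/def2-TZVP//B3LYP-D3(BJ)/def2-SVP in the gas phase, came out 3.1 kcal/mol too large. The barrier in electronic energy above the separated molecules at ωB97M-V/def2-TZVP//B3LYP-D3(BJ)/def2-SVP in the gas phase of the acetyl member lies 1.9 kcal/mol above that of the 2-furyl member.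

Now we can look inside each transition state. By bond order is meant the Wiberg bond order in the IAO basis, at B3LYP-D3(BJ)/def2-SVP. The varied group sits on C2. The bond to ask about now is C2-O5, and here the share of its change in bond order that C2-O5 has made at the transition state of the acetyl member, 33%, is larger than that at the transition state of the 2-furyl member, 24%. Turning to the other new bond, C3-C6 has covered 57% of the way to its product bond order at the transition state of the 2-furyl member, and C3-C6 has covered 52% of the way to its product bond order at the transition state of the acetyl member. Within each member, C3-C6 is further along than C2-O5 at the transition state of the 2-furyl member, and C3-C6 is further along than C2-O5 at the transition state of the acetyl member.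

Now take the two forming bonds as a pair: the mean share of their change in bond order that the two forming bonds have made at the transition state of the 2-furyl member, 40%, and that at the transition state of the acetyl member, 42%, are about the same. How evenly do they change? The synchronicity at the transition state of the 2-furyl member, 0.59, is smaller than that at the transition state of the acetyl member, 0.77. And where on the path do the saddle points stand? The transition state is central in both members.

The step ends at the ring drawn on the right of the reaction, and for that end point the reaction energy in electronic energy between the separate, relaxed molecules of the two sides at ωB97M-V/def2-TZVP//B3LYP-D3(BJ)/def2-SVP in the gas phase for the 2-furyl member, -25.4 kcal/mol, is higher than that for the acetyl member, -26.7 kcal/mol. For the two barriers once more, the barrier in electronic energy above the separated molecules at B3LYP-D3(BJ)/def2-SVP in the gas phase for the 2-furyl member, 16.3 kcal/mol, is lower than that for the acetyl member, 18.3 kcal/mol.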